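On the ketone `C=CC(=O)[CH:2]=[CH2:9]`, C2 carries one hydrogen and is bonded directly to the carbonyl carbon, while its double-bond partner C9 is a terminal methylene carbon with two hydrogens and no other substituent. The carbonyl carbon also bears a second vinyl group, whose two carbons carry no labels and are drawn unchanged in the product. The molecule as a whole is divinyl ketone, two identical vinyl arms on one carbonyl group, and C2 and C9 belong to one of those arms.

The other reactant, `[CH:5]#[N+:3][CH2-:7]`, is a chain of three heavy atoms with no substituent beyond hydrogen. Its terminal carbon C5 has one hydrogen and a triple bond to N3, which bears a formal positive charge. N3 is singly bonded to C7, a methylene carbon with a formal negative charge, and the molecule is neutral overall.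

In the reaction `[CH:5]#[N+:3][CH2-:7].C=CC(=O)[CH:2]=[CH2:9]>>C=CC(=O)[C@@H:2]1[CH2:7][N:3]=[CH:5][CH2:9]1`, C5-C9 forms and C7-C2 forms, so each end carbon of the chain bonds to one carbon of the vinyl arm, and C9-C2 drops to a single bond. That joins C5 to the unsubstituted end of the arm and C7 to the end that bears the carbonyl group. The formal charges are gone from the drawn product, and the triple bond of the chain appears there as a carbon-nitrogen double bond.

The product `C=CC(=O)[C@@H:2]1[CH2:7][N:3]=[CH:5][CH2:9]1` is a five-membered ring of one nitrogen atom and four carbon atoms, with one double bond in the ring. Within that ring, C2 is the one atom with a substituent other than hydrogen: it keeps the carbonyl group, which now links the ring to the intact vinyl group. In the transition state of this step, the carbonyl group is s-cis to the reacting C9-C2 double bond.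

A card of this reaction's class is counted over 30 reactions that we have computed ourselves, each with a path that joins its two ends; each is, as drawn, a 1,3-dipolar cycloaddition of a nitrile ylide to an alkene; all of them are computed here along the path that bonds the substituted carbon of the alkene to the ylide carbon of the dipole, and pair a nitrile ylide with a 1,1-disubstituted alkene or a monosubstituted alkene. Energies are electronic energies at ωB97M-V/def2-TZVP//B3LYP-D3(BJ)/def2-SVP in the gas phase; a barrier counts from the separated molecules. On the card the middle eight tenths of the barriers run from -1.1 kcal/mol to 11.5 kcal/mol, around a median of 5.5 kcal/mol. The card's test on itself: each member is left out in turn and given the median of the others; the mean absolute error is 4.8 kcal/mol, and 17% of the estimates lie within two kcal/mol. For this reaction the estimate, the median of the other members, is 6.0 kcal/mol. The barrier from the calculation itself is -1.6 kcal/mol. Against the card's middle eight tenths this barrier lies under the span's lower end. At 7.6 kcal/mol too high, the estimate's miss is larger than the card's mean error of 4.8 kcal/mol. At the saddle point, C5-C9: between 2.30 Å and 2.39 Å in eight of ten of the card's reactions, 2.34 Å by the card's estimate, 2.32 Å in the calculation; C7-C2: between 2.47 Å and 2.79 Å in eight of ten of the card's reactions, 2.57 Å by the card's estimate, 2.82 Å in the calculation. By how far its bonds have changed, this is an early transition state.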